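Both paths start from the same two molecules, the chloroketene `O=[C:7]=[CH:9]Cl` and the cyclic enol ether `C1C[CH:6]=[CH:8]O1`. In the ketene, C7 is the carbon that bears the oxygen, and C9 carries the chlorine and one hydrogen. In the five-membered ring, C8 is the alkene carbon bonded to the ring oxygen, and C6 is the alkene carbon bonded to a methylene group. On either path two carbon-carbon bonds form, a four-membered ring closes, and the product is a chlorocyclobutanone fused to the oxygen-containing ring. On either path C9-C7 drops to a single bond, and the alkene bond between C6 and C8 becomes a single bond of the new ring as well.

The fork lies in which end of the ketene meets which end of the alkene. On path 2, C9-C6 forms and C7-C8 forms, which places the carbonyl carbon next to the carbon that bears the ring oxygen; the product is `O=[C:7]1[C@H:9](Cl)[C@H:6]2CCO[C@@H:8]12`. On path 1, C9-C8 forms and C7-C6 forms, which places the chlorine-bearing carbon next to that position; the product is `O=C1[C@H]2CCO[C@H]2[C@H]1Cl`. Three things are open. How far has each new bond come at each transition state? How is the charge spread over the four reacting carbons? How high is each barrier from the common zero?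

The bonds are taken up at the outset, and for them charges are IAO charges and bond orders are Wiberg bond orders in the IAO basis, at B3LYP-D3(BJ)/def2-SVP. On path 2 the calculation finds that C7-C8 stands at 66% of its change in bond order at the transition state of path 2, while C9-C6 stands at 28% of its change in bond order. As to the sequence, at the transition state of path 2, C9-C6 is less advanced than C7-C8. In terms of position along the path, the transition state of path 2 is central. Turning to path 1, C7-C6 stands at 48% of its change in bond order at the transition state of path 1, and C9-C8 stands at 8% of its change in bond order. Here too the two bonds can be ranked: at the transition state of path 1, C9-C8 is less advanced than C7-C6. For its place along the path, the transition state of path 1 is early.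

The charges on the alkene carbons come next. The saddle point of path 2 carries 0.05 e on C8 at the transition state of path 2 and -0.07 e on C6. The saddle point of path 1 carries 0.17 e on C8 at the transition state of path 1 and -0.20 e on C6. On the ketene side, the charge on C7 at the transition state of path 2, 0.31 e, and that at the transition state of path 1, 0.31 e, are about the same. For the chlorine-bearing carbon, the charge on C9 at the transition state of path 2, -0.27 e, is more positive than that at the transition state of path 1, -0.35 e.

Now the energies, with the convention stated once: unless something else is named, an energy here is an electronic energy at ωB97M-V/def2-TZVP on geometries from B3LYP-D3(BJ)/def2-SVP in the gas phase, and a barrier is counted from the separated molecules. According to the computed barriers, going from path 2 to path 1 lowers the barrier in electronic energy above the separated molecules at ωB97M-V/def2-TZVP//B3LYP-D3(BJ)/def2-SVP in the gas phase by 16.9 kcal/mol, from 22.1 kcal/mol to 5.2 kcal/mol. On this basis, path 1 is favoured over path 2, of the paths computed. At the level of the geometries themselves, the barrier in electronic energy above the separated molecules at B3LYP-D3(BJ)/def2-SVP in the gas phase on path 1, 0.2 kcal/mol, is lower than that on path 2, 16.4 kcal/mol. For the two products, the reaction energy in electronic energy between the separate, relaxed molecules of the two sides at ωB97M-V/def2-TZVP//B3LYP-D3(BJ)/def2-SVP in the gas phase on path 2, -31.0 kcal/mol, is higher than that on path 1, -34.5 kcal/mol.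

Which charge at the transition state goes with the barrier in this pair? In this pair the lower barrier in electronic energy above the separated molecules at ωB97M-V/def2-TZVP//B3LYP-D3(BJ)/def2-SVP in the gas phase goes with the more negative charge on C9 at the transition state.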